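`N#C[C:6]1(C#N)[CH2:3][N:8]1c1ccc(-c2cc(F)cc(F)c2)cc1`

Let us put the bonds on the board. C6-C3 breaks, and N8-C3 rises to a double bond. We write the reaction as drawn: `N#C[C:6]1(C#N)[CH2:3][N:8]1c1ccc(-c2cc(F)cc(F)c2)cc1>>N#C[C-:6](C#N)[N+:8](c1ccc(-c2cc(F)cc(F)c2)cc1)=[CH2:3]`

As drawn, from left to right, this step is a ring opening of an aziridine to an azomethine ylide.

Now we read the left-hand side slowly. The molecule holds a three-membered ring. Its ring atoms are C6, C3 and N8. C6 carries two cyano groups and no hydrogen. C3 is a methylene carbon with two hydrogens. N8 carries a phenylene ring, and that ring bears, opposite to N8, a phenyl ring with two fluorine atoms on it. The left-hand side has no formal charges anywhere.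

Now we turn to the right-hand side. The three-membered ring is gone, so C3 and C6 are joined only through N8. N8 bears a formal plus charge and stands in a double bond to the methylene carbon C3. C6 bears a formal minus charge and still holds both cyano groups. The phenylene ring and the fluorinated ring stay as drawn on both sides.

We need our conventions on the board. Barriers are counted from the minimum at the reactant end of the path; unless something else is named they are given in electronic energy, in the gas phase, at B3LYP-D3(BJ)/def2-SVP. Also, the bond orders are of Wiberg's kind, in the IAO basis. Along the path the bonds change in one stage.

We walk from the ring towards the open form and keep our eyes on C6-C3. 26% into the stretch of the path in which the bonds change, the electronic energy at B3LYP-D3(BJ)/def2-SVP in the gas phase stands at 15.9 kcal/mol above the minimum at the reactant end of the path; C6-C3 is 1.75 Å long (bond order 0.78).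

We stay with that bond. How far along the stretch does C6-C3 reach the midpoint of its change? C6-C3 is half changed at 58% of the stretch of the path in which the bonds change.

Where does the transition state lie? The transition state lies at 63% of that stretch. Judged by how far the bond changes have come, the transition state is central.

How high is the barrier? The calculation gives a barrier in electronic energy above the minimum at the reactant end of the path at B3LYP-D3(BJ)/def2-SVP in the gas phase that comes to 24.4 kcal/mol. Beside it stands a barrier in electronic energy above the minimum at the reactant end of the path at ωB97M-V/def2-TZVP//B3LYP-D3(BJ)/def2-SVP in the gas phase that comes to 32.5 kcal/mol.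

Then we return to C6-C3, the bond that breaks. 99% into the stretch of the path in which the bonds change, the electronic energy at B3LYP-D3(BJ)/def2-SVP in the gas phase stands at 19.8 kcal/mol above the minimum at the reactant end of the path; C6-C3 is 2.20 Å long (bond order 0.27). At 99% of that stretch the path is not yet at its end: the energy there lies 21.0 kcal/mol above the minimum at the product end of the path. The step comes with a -1.2 kcal/mol reaction energy in electronic energy between the minima at the two ends of the path at B3LYP-D3(BJ)/def2-SVP in the gas phase. This step's reaction energy is better taken from ωB97M-V/def2-TZVP, which on the same geometries gives +6.9 kcal/mol. In electronic energy the step is therefore uphill, not downhill.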